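`[NH2+:11](CCC)[C@@:10]([O-:8])(OCC(F)(F)F)[C@](C)(Cc1ccc(cc1)Cl)Oc1ccc(Oc2ccccc2)cc1.c1ccc[c:6](=[O:4])[nH:7]1`

How high is the barrier of the step below, and how long are N11-H11 and N7-H7 at its transition state? The forecaster saw the structures and the bonds that change, and it saw no number of the calculation. The reaction as drawn is `[NH2+:11](CCC)[C@@:10]([O-:8])(OCC(F)(F)F)[C@](C)(Cc1ccc(cc1)Cl)Oc1ccc(Oc2ccccc2)cc1.c1ccc[c:6](=[O:4])[nH:7]1>>O(c1ccccc1)c1ccc(cc1)O[C@@](C)(Cc1ccc(cc1)Cl)[C@:10]([NH:11]CCC)([OH:8])OCC(F)(F)F.[c:6]1([OH:4])cccc[n:7]1`.

The drawing shows a proton relay via 2-pyridone that turns a zwitterionic tetrahedral adduct into the neutral one.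

In the substrate, C10 carries four groups: N11, O8, a trifluoroethoxy group and a carbon bearing a methyl, a chlorobenzyl and an aryloxy group. N11 bears H11 and a positive formal charge, and O8 bears a negative formal charge. The pyridone has H7 on its ring nitrogen N7, and O4 is its carbonyl oxygen. Two bonds form, O8-H7 and H11-O4, and two break, N11-H11 and N7-H7.

The forecaster reasoned that opposite charges on nearby centres should make the reactants very high in energy. It pictured the pyridone bridging both charged sites. It expected a shallow well for the reactants, and it reasoned that this well should set the height of the barrier. The forecaster expected a concerted motion with H7 in the lead, since the alkoxide oxygen O8 should be the strongest driving force. It expected N7-H7 to be clearly stretched, with H7 near the midpoint between N7 and O8. That shift should give the pyridone ring anionic character and make O4 basic enough to pull H11. The forecaster concluded that N11-H11 should be stretched less at the saddle point, and it judged that this bond should stay well beyond a normal length.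

Now the calculation. Barriers start from the reactant-side minimum, in gas-phase electronic energy, unless noted; at the start of the path the molecules lie together as a single complex. The origin of geometries and energies is the neural network potential OrbMol v2.

The step comes out with a -2.6 kcal/mol reaction energy, between the minima at either end, the products lying together as one complex. Its saddle point carries a barrier of 5.0 kcal/mol, and the blind forecast of 3.0 kcal/mol for the barrier proved 2.0 kcal/mol too low. The path was traced from a single starting conformer.

Turning to the bonds that form, O8-H7 at the saddle, 1.41 Å, is longer than H11-O4, 1.17 Å. The finished bonds have an O8-H7 length of 1.00 Å at the path's product end and H11-O4 measuring 0.99 Å at the end of the path. GFN2-xTB provided the Wiberg bond orders. The forming pair carries an O8-H7 bond order of 0.23 in the transition structure and an H11-O4 bond order of 0.49. Around the two oxygens the computed values include a C10-O8 bond order of 1.20 and an O4-C6 bond order of 1.30.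

The breaking bonds come next. On the side of N11 the optimised structures have N11-H11 measuring 1.05 Å at the path's start and N11-H11 measuring 1.34 Å at the saddle. The forecast of 1.18 Å for N11-H11 came out 0.16 Å too short. This bond carries an N11-H11 bond order of 0.38.

The ring side shows an N7-H7 bond order of 0.65. Its lengths are N7-H7 measuring 1.04 Å at the reactant end and N7-H7 measuring 1.12 Å at the saddle point. The guess of 1.30 Å for N7-H7 came out 0.18 Å too long. The potential was trained to match ωB97M-V with def2-TZVPD. A shift fitted to DFT on like steps lowered the energy of the saddle point by three tenths of a kcal/mol.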